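The forecaster saw the two structures and the bonds that change; it saw no number of the calculation. Everything it could say had to come from the drawing, so the drawing comes first. The step as drawn is `C/[N+:7]([CH2-:8])=[CH:4]/C.c1cncc([C:3]#[CH:2])c1>>C[N:7]1[CH2:8][C:3](c2cccnc2)=[CH:2][C@@H:4]1C`. As drawn, from left to right, this step is a 1,3-dipolar cycloaddition of an azomethine ylide to an alkyne. Partner A is `[CH2-:8]/[N+:7](C)=[CH:4]\C`, which bears C4, N7 and C8, and partner B is `[CH:2]#[C:3]c1cccnc1`, which bears C2 and C3.

What can be read off? N7 carries a methyl group and stands between C8, a bare methylene end, and C4, which bears a methyl group. C3 carries the pyridine ring, and C2 carries only a hydrogen. Two new bonds form, C4-C2 and C8-C3, and they close a ring of five atoms.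

What can be inferred from that alone? The forecaster reasoned that partner A was a high-energy dipole and that partner B was activated by its pyridine ring. The forecaster expected a low barrier from this pairing. It reasoned that the gain of two strong sigma bonds should make the step very exothermic. The forecaster concluded that such a step should have an early transition state with both forming bonds still long. It reasoned that C4 was the stronger nucleophilic end and that C2 was the more electrophilic end. The forecaster expected C4-C2 to be the shorter of the two forming bonds.

Each of these claims needs its own test, and the first need is a real saddle point. The optimised transition state has a single imaginary frequency of 270i cm-1, and along the path the bonds change in one stage.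

How wide are the two gaps at that point? Across C4-C2 the structure has a C4-C2 distance of 2.38 Å at the transition state. The forecast of 2.25 Å for C4-C2 proved 0.13 Å too short, which counts as a hit. The other gap is the next thing to measure, and for C8-C3 the saddle point shows a C8-C3 distance of 2.66 Å. The forecast of 2.42 Å for C8-C3 proved 0.24 Å too short.

Distances alone leave open how much bonding exists across those gaps, so bond orders must be consulted. Here the bond orders are of Wiberg's kind, in the IAO basis and the charges are IAO charges, at B3LYP-D3(BJ)/def2-SVP. The new bonds have a C4-C2 bond order of 0.24 at the transition state and a C8-C3 bond order of 0.16. Within partner A the calculation has a C4-N7 bond order of 1.30 and a C8-N7 bond order of 1.37, and partner B keeps a C2-C3 bond order of 2.57. How far have the two forming bonds come? C4-C2 has covered 22% of the way to its product bond order, and C8-C3 has covered 14% of the way to its product bond order. On average the two forming bonds stand at 18% of their change in bond order. The step also has a synchronicity of 0.78 at the transition state. The blind forecast that the transition state would be early holds: the transition state is early.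

Does charge pass between the partners by this point? Partner A has given up 0.21 e of charge at the transition state, and partner B has taken up 0.21 e of charge at the transition state.

Only energies remain to be examined. For these, what follows is electronic energy with zero-point energy at ωB97X-D/def2-TZVP on geometries from B3LYP-D3(BJ)/def2-SVP in the gas phase, with each barrier counted from the complex of the two partners, wherever nothing else is named. What does deforming the partners cost? The electronic distortion energy of partner A at B3LYP-D3(BJ)/def2-SVP in the gas phase, 5.6 kcal/mol, and that of partner B, 5.5 kcal/mol, are about the same. Set against that cost stands an electronic interaction energy of -13.9 kcal/mol between the two distorted partners at the transition state at B3LYP-D3(BJ)/def2-SVP in the gas phase. For the step as a whole, the calculation assigns a -76.6 kcal/mol reaction energy between the minima at the two ends of the path, in electronic energy with zero-point energy at ωB97X-D/def2-TZVP//B3LYP-D3(BJ)/def2-SVP in the gas phase.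

The last thing to ask is how high the climb is, and how much that height depends on the method. With the saddle point and the minima on both sides kept as optimised at B3LYP-D3(BJ)/def2-SVP, the barrier in electronic energy with zero-point energy above the complex of the two partners in the gas phase comes to 3.8 kcal/mol at B3LYP-D3(BJ)/def2-SVP, 5.6 kcal/mol at M06-2X/6-311+G(d,p), 4.0 kcal/mol at M06-2X/6-31G(d), 6.2 kcal/mol at M06-2X/def2-TZVP and 7.0 kcal/mol at ωB97X-D/def2-TZVP. The blind forecast of 10.0 kcal/mol for the barrier in electronic energy with zero-point energy above the complex of the two partners at ωB97X-D/def2-TZVP//B3LYP-D3(BJ)/def2-SVP in the gas phase proved 3.0 kcal/mol too high.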